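`CC[C:1]#[N+:7][N-:5]C.C[C:4]#[CH:3]>>CC[c:1]1[n:7][n:5](C)[c:4](C)[cH:3]1`

`C[N-:5][N+:7]#[C:1]C(F)(F)F.C[C:4]#[CH:3]>>C[n:5]1[n:7][c:1](C(F)(F)F)[cH:3][c:4]1C`

Taken from left to right as drawn, the one reaction is a 1,3-dipolar cycloaddition of a nitrile imine to an alkyne and so is the other.

One group is exchanged between the two reactions: ethyl in the ethyl member, trifluoromethyl in the trifluoromethyl member. The left-hand side of each holds two molecules. One is the nitrile imine, an open chain of C1, N7 and N5, with a triple bond between C1 and N7, a positive formal charge on N7, a negative formal charge on N5 and a methyl group on N5. The other is the alkyne, with a triple bond between C3 and C4, a hydrogen on C3 and a methyl group on C4. The right-hand side of each holds one uncharged molecule, a ring of five atoms running C1, C3, C4, N5, N7 and back to C1. Its new bonds are C1-C3 and N5-C4. No drawn bond breaks: C1-N7 and C3-C4 are triple on the left-hand side and ring bonds on the right-hand side. The exchanged group stands on C1 on both sides, directly on an atom whose bonds change: at the end of the open chain on the left, and on the ring, between N7 and C3, on the right.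

Either member's reaction energy is a difference between the separate, relaxed molecules of the two sides: right-hand side less left-hand side; a difference of 1.0 kcal/mol or less is too close to call; above that, the lower reaction energy is the more negative or less positive one; the structures of reactants and products were optimised once, at B3LYP-D3(BJ)/def2-SVP, and their harmonic frequencies come from that level too; the reaction energies compared come from the single level B3LYP-D3(BJ)/def2-SVP, for the gas phase; each free energy is that of ideal gases at 1 atm and 298.15 K; a product that is one molecule has less free motion than the two reactants had, and only the free energy counts that loss of entropy.

In electronic energy, -110.5 kcal/mol is computed as the reaction energy of the ethyl member, -116.6 kcal/mol as that of the trifluoromethyl member; the two differ by 6.1 kcal/mol, with the trifluoromethyl member the lower.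

The ethyl member's reaction energy in free energy amounts to -92.1 kcal/mol, the trifluoromethyl member's to -98.0 kcal/mol; the trifluoromethyl member's reaction energy is the lower of the two, by 5.9 kcal/mol.

The difference, the trifluoromethyl member's reaction energy less the ethyl member's, is what a formal exchange would cost or give: the trifluoromethyl member's reaction forwards together with the ethyl member's backwards.

From electronic energy to free energy, +18.4 kcal/mol is the shift of the ethyl member's reaction energy and +18.6 kcal/mol that of the trifluoromethyl member's; the difference reads -6.1 kcal/mol in electronic energy and -5.9 kcal/mol in free energy and so changes by 0.2 kcal/mol.

In this class, where 114 pairs of 136 reactions are counted, by size, reaction energies shift by 19.5 kcal/mol in the median and differences change by 0.4 kcal/mol; eight in ten differences change by no more than 1.0 kcal/mol; a lower member is named in electronic energy in 87 pairs; in free energy that member stays lower in 83, gives way in 1, and the call is too close in 3; that count includes this pair.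

In the case of one more pair from this class, carry the difference in electronic energy over unchanged; eight times out of ten the difference in free energy lies within 1.0 kcal/mol of that; the ranking is kept in 83 of 87 ranked pairs; for a single reaction energy the median shift is 19.5 kcal/mol, two times the difference's 0.4 kcal/mol or more; the 1.0 kcal/mol reflects how the differences scatter, not how accurate the harmonic treatment is.

In this pair the difference changes by 0.2 kcal/mol, within the rule's 1.0 kcal/mol; the trifluoromethyl member stays the lower member, in electronic energy and in free energy.

How often such an estimate holds was counted on some computed cases of the class; for further cases it may hold less often.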